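What happens to the bonds in the step `C[N:6]1C[CH:1]1[N:2]=[C:4]=O>>C[N:6]1C[CH:1]=[N:2][C:4]1=O`, and what barrier does the step have? A carbon-nitrogen bond forms, a carbon-nitrogen bond breaks, a carbon-nitrogen single bond becomes a double bond and a carbon-nitrogen double bond becomes a single bond: this pattern the step shares with the other members of its class, steps that start from one molecule, all from a public data set, all recomputed alike. The class takes in which changing bonds share an atom and leaves out all else in a structure; in size the members go up to 10 non-hydrogen atoms. N6-C4 has to be made and N6-C1 has to be broken. The reactant is an aziridine, a three-membered ring of N6, C1 and one methylene carbon. N6 carries a methyl group beside its two ring bonds. C1 carries one hydrogen and, outside the ring, an isocyanate group, in which N2 is doubly bonded to C4 and C4 is doubly bonded to oxygen. The chain N6, C1, N2, C4 links the two ends of the new bond, and at the saddle point these four reacting atoms form a ring of four atoms. N6-C1 breaks, and the three-membered ring opens. N6-C4 forms, C4-N2 drops to a single bond, and C1-N2 rises to a double bond. The product has a new five-membered ring of N6, the methylene carbon, C1, N2 and C4, in which C4 is a carbonyl carbon bonded to both nitrogens and C1 bears one hydrogen. Geometries from B3LYP-D3(BJ)/def2-SVP; on them electronic energies in the gas phase, barriers from the minimum at the reactant end of the path. The barrier of this step: 40.3 kcal/mol at B3LYP-D3(BJ)/def2-SVP; 38.5 kcal/mol at ωB97M-V/def2-TZVP; the move, -1.8 kcal/mol. The 116 steps of its class computed alike show -1.3 kcal/mol in the median for that change, eight of ten between -3.4 kcal/mol and +0.4 kcal/mol: this step lies inside that span. The class's median move, -1.3 kcal/mol, is smaller than the allowance, so it is the allowance that counts; what carries over to a next step computed alike is the barrier at B3LYP-D3(BJ)/def2-SVP plus the class's median, with an allowance of 2.1 kcal/mol, as an estimate of the barrier at ωB97M-V/def2-TZVP: the sum lay that near in eight of ten or more of the steps counted. Two distances for this step: 1.8 kcal/mol between its barriers at B3LYP-D3(BJ)/def2-SVP and at ωB97M-V/def2-TZVP as they stand, 0.5 kcal/mol once the median is added (39.0 kcal/mol): the latter is within the allowance. This step belongs to the 116 steps counted.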